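How high is the barrier in this reaction, and what do the reacting bonds look like at its top? Here is the step, with labels on the reacting atoms: `S(c1c2c(ncn1)n(nc2)CC1CC1)C[CH:7]=[CH2:5].C1CCC(CC1)[C:3]#[N+:6][O-:8]>>S(c1c2cnn(CC3CC3)c2ncn1)C[C@H:7]1[O:8][N:6]=[C:3](C2CCCCC2)[CH2:5]1`. As drawn, the step is a cycloaddition of a nitrile oxide to a terminal alkene.

Start with what you can read off the drawing. What has to form? Two bonds: C5-C3 and C7-O8. Now look at the neighbours. C5 is the methylene end of the substrate's double bond. C7, its partner in that double bond, carries the methylene group bonded to sulfur, and the sulfur sits on the fused ring system. On the other molecule, C3 bears the cyclohexyl ring, and N6 stands between C3 and O8. What else changes? C5-C7 turns into a single bond. C3-N6 is drawn as a triple bond on the left and as a double bond on the right. The product carries a new five-membered ring.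

So here are your questions. C5 and C7 carry different groups, and so do C3 and O8: are the two new bonds equally long at the transition state? And how much bonding does each show there? Both geometries and energies rest on OrbMol v2, which is a neural network potential. The potential approximates ωB97M-V/def2-TZVPD. A small network taught on related steps at the potential's target DFT level corrected geometries and energies alike.

Take the lengths: the transition state has C5-C3 of length 2.16 Å and C7-O8 at 2.27 Å at the saddle. Now a word on terms: GFN2-xTB gave charges and Wiberg bond orders. You find a bond order of 0.28 for C5-C3 in the transition structure and a bond order of 0.19 for C7-O8. What about C5-C7, C3-N6 and N6-O8? There you read a bond order of 1.68 for C5-C7, a bond order of 2.11 for C3-N6 and a bond order of 1.35 for N6-O8. Set the new bonds beside their finished forms, with C5-C3 of length 1.51 Å at the path's end and a C7-O8 distance of 1.44 Å at the product end.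

Now we can turn to the energy. Counting starts at the two partners' complex, in gas-phase electronic energy. So how high is it? The computation returns a 20.1 kcal/mol barrier. And where does the step finish? The computed step carries a -41.6 kcal/mol reaction energy, between the two end minima. The barrier counts from one arrangement and conformer of the partners, and a lower one may exist.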